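Here is today's case, and look at it closely before we say anything about it: `[C@H]1(O)[C@H]([C@@H](O[C@@H]1CO)n1c2[n:9]nnc(c2c(C(=O)OCC)c1)N)O.C=C[CH2:8][Br:6]>>C([C@@H]1[C@@H](O)[C@H]([C@H](n2cc(C(=O)OCC)c3c2[n+:9]([CH2:8]C=C)nnc3N)O1)O)O.[Br-:6]`. The forecaster thought straight away of two neutral molecules that would become a cation and an anion. What happens here is a substitution of halide by the ring nitrogen of a pyridine-type ring. You can read two changes off the drawing: N9-C8 forms and C8-Br6 breaks. In the substrate a five-membered ring is fused to a six-membered ring holding three nitrogens, and N9 is one of those three. The ester group sits on the five-membered ring, and the amino group sits on the six-membered ring.

What would such a step cost? The forecaster reasoned that separating those charges would be costly. And N9 itself? It argued that the neighbouring ring nitrogen and the ester group would weaken the lone pair on N9. The forecaster expected the amino group and the pyrrole nitrogen to help stabilise the positive charge. What about the allyl group? The forecaster argued that its vinyl group should stabilise the carbon at the saddle point and lower the barrier. It reasoned that joining two molecules should add free energy on top of the electronic barrier. The forecaster inferred one figure for the barrier from all this.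

And the shape of the transition state? The forecaster pictured C8-Br6 well stretched and the new bond to N9 fairly short. It reasoned that the vinyl group should keep N9-C8 slightly longer than a methyl case would.

Now let us turn to the calculation. The structures and energies were produced by a neural network potential named OrbMol v2. The zero is the isolated molecules, with gas-phase free energy (1 atm, 298 K, low modes after Grimme), if nothing else is said. How high is the climb, then? The calculation arrives at a barrier that comes to 29.0 kcal/mol. The blind forecast of 29.0 kcal/mol for the barrier is exactly the calculated value. The path was followed from a single starting conformer.

Next, you will want to look at the bonds. GFN2-xTB provided charges and Wiberg bond orders. The computed structure has N9-C8 with a bond order of 0.29 in the transition structure beside C8-Br6 with a bond order of 0.43. The three reacting atoms show an angle N9-C8-Br6 of 154° in the transition structure.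

What do the lengths say? Take C8-Br6 for a start. The optimised structures have C8-Br6 at 1.98 Å at the reactant end of the path and C8-Br6 at 2.62 Å at the transition state. The forecast of 2.52 Å for C8-Br6 is 0.10 Å shorter than the calculated value.

And N9-C8? Here the calculation places N9-C8 at 1.50 Å at the product end and N9-C8 at 2.06 Å in the transition structure. The guess of 2.05 Å for N9-C8 is 0.01 Å shorter than the calculated value. The potential was built to copy ωB97M-V with def2-TZVPD.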